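I start from the drawing: `CC(=O)[N-:9]/[N+:6](C)=[N:8]/C.C[C:3]#[C:5]Br>>CC(=O)[N:9]1[N:6](C)[N:8](C)[C:5](Br)=[C:3]1C`. The forecaster thought first of the three nitrogens as a dipole meeting a two-atom alkyne. As drawn, from left to right, this step is a 1,3-dipolar cycloaddition of an azimine to an alkyne. Partner A is `C/[N:8]=[N+:6](\C)[N-:9]C(C)=O`, which bears N6, N8 and N9, and partner B is `C[C:3]#[C:5]Br`, which bears C3 and C5.

I read the structures. N6 and N8 each carry a methyl group. N9 carries the acetyl group and the formal negative charge. N6 carries the formal positive charge. C5 bears the bromine, and C3 bears a methyl group. Two bonds must form: N8-C5 and N9-C3. C5-C3 drops to a double bond, and N8-N6 drops to a single bond. A ring of five atoms closes.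

Now the forecast, step by step. The forecaster reasoned that the acetyl group on N9 would pull electron density out of the dipole. It still expected the dipole to donate into the alkyne. It expected the bromine on C5 to lower the acceptor orbital of the alkyne. The forecaster argued that alkynes would be poorer dipolarophiles than alkenes. It thought their acceptor orbital would sit high. The forecaster concluded that the barrier would not be a very low one.

Then the two contacts. The forecaster reasoned that N9 would be the better donor site despite the acetyl group. It expected C3 to have the larger acceptor coefficient. N9-C3 should therefore be the more advanced contact and the shorter one. N8-C5 should trail, with the less nucleophilic methylated nitrogen meeting the carbon that bears bromine.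

Last, the look of the transition state. The forecaster pictured both bonds as partly made and the alkyne as only bending. It concluded that the transition state should be central.

I have those expectations written down. I turn to the calculation.

The saddle point has a single imaginary frequency of 337i cm-1. The path has a single stage.

I take the contact at the bromine-bearing carbon. The optimised structure has N8-C5 measuring 2.19 Å at the transition state. The forecast of 2.32 Å for N8-C5 is 0.13 Å longer than the calculated value and counts as a hit.

Now the contact at the methyl-bearing carbon. Here the saddle point shows N9-C3 measuring 2.26 Å. The forecast of 2.18 Å for N9-C3 is 0.08 Å shorter than the calculated value and counts as a hit.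

I set the two side by side. N9-C3 at the transition state, 2.26 Å, is longer than N8-C5, 2.19 Å. The forecast that N9-C3 would be the shorter contact does not hold. For scale, I note the finished ring, with N8-C5 measuring 1.41 Å at the product end of the path and N9-C3 measuring 1.44 Å.

Energy next, and I fix the convention: the level is ωB97M-V/def2-TZVP//B3LYP-D3(BJ)/def2-SVP in the gas phase and the energies are given in electronic energy, unless something else is named; a barrier is counted from the separated molecules. One figure to note is a barrier of 4.6 kcal/mol in electronic energy above the separated molecules at B3LYP-D3(BJ)/def2-SVP in the gas phase. The figure I care about is a barrier of 10.8 kcal/mol in electronic energy above the separated molecules at ωB97M-V/def2-TZVP//B3LYP-D3(BJ)/def2-SVP in the gas phase. The blind forecast of 19.0 kcal/mol for the barrier in electronic energy above the separated molecules at ωB97M-V/def2-TZVP//B3LYP-D3(BJ)/def2-SVP in the gas phase lies 8.2 kcal/mol over the calculated value.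

What happens to the two molecules at the saddle point? The electronic distortion energy of partner B at B3LYP-D3(BJ)/def2-SVP in the gas phase, 12.9 kcal/mol, is larger than that of partner A, 10.1 kcal/mol. Set against those stands an electronic interaction energy of -18.3 kcal/mol between the two distorted partners at the transition state at B3LYP-D3(BJ)/def2-SVP in the gas phase.

For the whole step I get a reaction energy in electronic energy between the separate, relaxed molecules of the two sides at ωB97M-V/def2-TZVP//B3LYP-D3(BJ)/def2-SVP in the gas phase that comes to -69.5 kcal/mol.

One more convention before the final question: bond orders are Wiberg bond orders in the IAO basis and charges are IAO charges, at B3LYP-D3(BJ)/def2-SVP. How far have the bonds come? The new contacts show N8-C5 with a bond order of 0.30 at the transition state and N9-C3 with a bond order of 0.25. N8-C5 has covered 28% of the way to its product bond order, and N9-C3 has covered 25% of the way to its product bond order. N8-C5 and N9-C3 are about equally far along at the transition state. The alkyne link stands at C5-C3 with a bond order of 2.43 at the transition state. Inside the dipole I read N8-N6 with a bond order of 1.35 and N6-N9 with a bond order of 1.26. The two forming bonds have made 27% of their change in bond order on average. The blind forecast that the transition state would be central does not hold: the transition state is early.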